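The bonds to make and break sit in `CC[S+:7]([CH2:5][CH3:9])[CH-:1]c1cccc(Cl)c1>>[CH2:9]=[CH2:5].CC[S:7][CH2:1]c1cccc(Cl)c1`: H9-C1 has to form, while H9-C9 and C5-S7 have to break. The step drawn here, read from left to right, is an alpha',beta elimination of a free sulfonium ylide over five centres, the ylide carbon taking the beta hydrogen, giving an alkene and a sulfide. The one reactant is the sulfonium ylide `CC[S+:7]([CH-:1]c1cccc(Cl)c1)[CH2:5][CH3:9]`, and the two products are ethene, `[CH2:9]=[CH2:5]`, and the sulfide `CC[S:7][CH2:1]c1cccc(Cl)c1`. As drawn, S7 carries a formal positive charge and three carbons: C1, C5 and the methylene end of a second ethyl group. C1 is the ylide carbon, with a formal negative charge, one hydrogen and a phenyl ring that has a chlorine meta to C1. C5 and C9 make up the ethyl group that reacts: C5 is the methylene carbon on S7, and C9 is its methyl end, with H9 among its three hydrogens. The reacting atoms H9, C9, C5, S7 and C1 form a chain as drawn, with H9 and C1 at its two ends. In the products, C9-C5 rises to a double bond, C1 is a neutral methylene carbon holding the former H9, and S7 is a neutral sulfur bearing two carbons. In the steps of this class one molecule passes through the saddle point; either barrier is a height above the reactant at its lowest located minimum; energies, harmonic frequencies and geometries are from B3LYP-D3(BJ)/def2-SVP, gas phase. At absolute zero the vibrations still hold energy, the zero-point energy; its change up to the saddle point corrects the electronic barrier. This step's barrier is 13.1 kcal/mol in electronic energy and 10.5 kcal/mol with zero-point energy: a correction of -2.6 kcal/mol. Over 62 counted steps of the class: a median correction of -2.2 kcal/mol, -2.4 kcal/mol to -1.9 kcal/mol for four in five; this step's correction lies under that range. An estimate for a further step of the class: its electronic barrier with 2.2 kcal/mol taken off, give or take 0.3 kcal/mol; at least four counted steps in five bear that out. Applied here the rule yields 10.9 kcal/mol, the calculation 10.5 kcal/mol; that leaves 0.4 kcal/mol, which is outside the margin. On the same geometries the more reliable ωB97M-V/def2-TZVP gives this step an electronic barrier of 22.5 kcal/mol.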